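`Fc1ccccc1S[C:6]([O:5][CH2:7][CH:1]=[CH2:9])=[S:3]`

Six atoms make up the ring in which the bonds change, S3, C6, O5, C7, C1 and C9, and the step as drawn is `Fc1ccccc1S[C:6]([O:5][CH2:7][CH:1]=[CH2:9])=[S:3]>>Fc1ccccc1S[C:6](=[O:5])[S:3][CH2:9][CH:1]=[CH2:7]`. As drawn, from left to right, this step is a [3,3] rearrangement of an O-allylic thiono compound to the S-allylic thiolo compound, drawn as one step.

On the left stands `[CH2:9]=[CH:1][CH2:7][O:5][C:6](=[S:3])Sc1ccccc1F`. Here C6 is a thiocarbonyl carbon, double-bonded to S3 and single-bonded to O5, and O5 holds the allyl group through its methylene carbon C7. C1 is the middle carbon of that allyl group, and C9 is its terminal methylene end, double-bonded to C1. S3 and C9 share no bond on this side.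

On the right stands `[CH2:7]=[CH:1][CH2:9][S:3][C:6](=[O:5])Sc1ccccc1F`. Here C6 is a carbonyl carbon with O5 as its oxygen, and S3 holds the allyl group through C9, the opposite end of the chain from the one that held O5. C7 is now the terminal methylene end.

The new bond is S3-C9, and O5-C7 breaks. C6-O5 rises to a double bond and S3-C6 drops to a single bond. Along the chain, C7-C1 rises to a double bond and C1-C9 drops to a single bond.

C1, C7 and C9 carry hydrogen alone. The one substituent on the ring of six is at C6: a sulfur atom joined to a benzene ring, with fluorine on the ring carbon next to the one bearing that sulfur.

The geometries, the harmonic frequencies and the energies all come from one level, B3LYP-D3(BJ)/def2-SVP in the gas phase; throughout this class one molecule becomes another; each reaction energy is the difference between the reactant and the product, each at its lowest located minimum: what the product side has, less what the reactant side has. A correction of -0.9 kcal/mol leads from this step's reaction energy of -13.3 kcal/mol in electronic energy to -14.2 kcal/mol with zero-point energy. Every vibration keeps some energy even at absolute zero, its zero-point energy; the number of molecules stays the same, so no free motion is traded for vibration: the correction comes from vibrations that have grown stiffer or softer. For the 14,077 computed steps of whatever class in which one molecule becomes another, the largest with 26 non-hydrogen atoms, the corrections centre on a median of 0.0 kcal/mol, with four in five between -0.9 kcal/mol and +1.8 kcal/mol; a step of an unknown class can go by its electronic reaction energy alone, give or take 1.8 kcal/mol. Narrowed to this class (344 counted steps) the median correction is -0.8 kcal/mol and four in five fall between -1.0 kcal/mol and -0.7 kcal/mol; the step told here stands inside that range. On a further step of the class the estimate of the reaction energy with zero-point energy is its electronic reaction energy less 0.8 kcal/mol, give or take 0.2 kcal/mol, as far as that range reaches from the median; it is the correction's spread that the margin measures: how accurate the reaction energy is at this level is another matter. Here the rule by the count of molecules leaves -13.3 kcal/mol as it stands, and the calculation gives -14.2 kcal/mol: a gap of 0.9 kcal/mol, inside that rule's margin of 1.8 kcal/mol. The class's rule on this step: -13.3 kcal/mol less 0.8 kcal/mol gives -14.1 kcal/mol, 0.1 kcal/mol from the computed -14.2 kcal/mol, inside the class's margin of 0.2 kcal/mol; of the two the class's rule lands nearer.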